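Can the computed barriers tell which carbon of `CS[C:9]#[CH:5]` bonds to the nitrogen that carries the aromatic ring of `COc1ccc([N:3]=[N+:4]=[N-:1])cc1`?

Start with the azide. Its chain of three nitrogens is attached to the aromatic ring through N3, N4 stands in the middle with a formal positive charge, and N1 is the terminal atom with a formal negative charge. A methoxy group sits on the ring carbon para to N3. The partner has a triple bond between two carbons: C9 bears the methylthio group and C5 bears a hydrogen. Two new bonds must join the molecules, one at each end of the nitrogen chain, so a five-membered ring of three nitrogens and two carbons closes. What remains open is which carbon goes to which end.

Two drawings answer that in two ways. The path named substituted carbon at substituted nitrogen is `COc1ccc([N:3]=[N+:4]=[N-:1])cc1.CS[C:9]#[CH:5]>>COc1ccc(-[n:3]2[n:4][n:1][cH:5][c:9]2SC)cc1`. Here N3-C9 forms and N1-C5 forms, and in `COc1ccc(-n2nncc2SC)cc1` the carbon with the methylthio group is bonded to the nitrogen with the aromatic ring. The path named substituted carbon at terminal nitrogen is `COc1ccc([N:3]=[N+:4]=[N-:1])cc1.CS[C:9]#[CH:5]>>COc1ccc(-[n:3]2[n:4][n:1][c:9](SC)[cH:5]2)cc1`. Here N3-C5 forms and N1-C9 forms, and in `COc1ccc(-n2cc(SC)nn2)cc1` the carbon with the methylthio group is bonded to the former terminal nitrogen. Both products are built from the same atoms, and they differ in where the methylthio group stands relative to the aromatic ring.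

For the changes in bonding traced below, bond orders are Wiberg bond orders in the IAO basis, at B3LYP-D3(BJ)/def2-SVP. Three questions stand open. How far apart are the reacting atoms at each transition state? How far have the new bonds come there? What barrier does each path have, and can the two be separated?

Take the substituted-nitrogen path. Its reacting atoms form a ring of five atoms, and the optimised structure has N3-C9 at 2.27 Å and N1-C5 at 2.08 Å at the transition state of the substituted carbon at substituted nitrogen path. As for bond order, the two forming bonds have made 22% of their change in bond order on average. Turning to the rival path, the calculation finds N3-C5 at 2.14 Å and N1-C9 at 2.24 Å at the transition state of the substituted carbon at terminal nitrogen path. As for bond order there, the two forming bonds have made 22% of their change in bond order on average.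

A common zero lets the two barriers stand side by side. What follows is electronic energy at ωB97M-V/def2-TZVP on geometries from B3LYP-D3(BJ)/def2-SVP in the gas phase, with each barrier counted from the separated molecules, wherever nothing else is named. For the barriers themselves, the barrier in electronic energy above the separated molecules at ωB97M-V/def2-TZVP//B3LYP-D3(BJ)/def2-SVP in the gas phase on the substituted carbon at terminal nitrogen path, 18.4 kcal/mol, and that on the substituted carbon at substituted nitrogen path, 18.7 kcal/mol, are about the same. Expressed as one gap, the barrier in electronic energy above the separated molecules at ωB97M-V/def2-TZVP//B3LYP-D3(BJ)/def2-SVP in the gas phase of the substituted carbon at substituted nitrogen path and that of the substituted carbon at terminal nitrogen path lie 0.3 kcal/mol apart, which counts as about the same. On the opening question, the substituted carbon at terminal nitrogen path and the substituted carbon at substituted nitrogen path lie too close to name a winner.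

What, then, distinguishes the two saddle points? Their place along the reaction coordinate comes into view at once: the transition state is early in both paths. On the progress of the forming bonds, the mean share of their change in bond order that the two forming bonds have made at the transition state of the substituted carbon at terminal nitrogen path, 22%, and that at the transition state of the substituted carbon at substituted nitrogen path, 22%, are about the same. A separate measure sets the two new bonds of each path against each other, and the synchronicity at the transition state of the substituted carbon at terminal nitrogen path, 0.93, is larger than that at the transition state of the substituted carbon at substituted nitrogen path, 0.87. Bond by bond, at the transition state of the substituted carbon at terminal nitrogen path, N3-C5 and N1-C9 are about equally far along. In distance, N1-C9 at the transition state of the substituted carbon at terminal nitrogen path, 2.24 Å, is longer than N3-C5, 2.14 Å. The rival saddle point has its own pair of distances, and N3-C9 at the transition state of the substituted carbon at substituted nitrogen path, 2.27 Å, is longer than N1-C5, 2.08 Å.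

The two rings remain to be compared with the starting molecules, and the reaction energy in electronic energy between the separate, relaxed molecules of the two sides at ωB97M-V/def2-TZVP//B3LYP-D3(BJ)/def2-SVP in the gas phase on the substituted carbon at terminal nitrogen path, -72.0 kcal/mol, and that on the substituted carbon at substituted nitrogen path, -71.2 kcal/mol, are about the same. A second pair of barriers stands beside the first for the reader to weigh: the barrier in electronic energy above the separated molecules at B3LYP-D3(BJ)/def2-SVP in the gas phase on the substituted carbon at terminal nitrogen path, 13.3 kcal/mol, and that on the substituted carbon at substituted nitrogen path, 12.5 kcal/mol, are about the same.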